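`C/[CH:3]=[CH:7]/C.Fc1c(F)c(F)c([C:6](=[O:5])[O:4][OH:2])c(F)c1F>>C[C@@H:3]1[C@@H:7](C)[O:2]1.Fc1c(F)c(F)c([C:6]([OH:5])=[O:4])c(F)c1F`

`C/[CH:3]=[CH:7]/OC(F)(F)F.Fc1c(F)c(F)c([C:6](=[O:5])[O:4][OH:2])c(F)c1F>>C[C@@H:3]1[C@@H:7](OC(F)(F)F)[O:2]1.Fc1c(F)c(F)c([C:6]([OH:5])=[O:4])c(F)c1F`

Each of the two reactions drawn here, read from left to right, is an epoxidation of an alkene by a peracid (the Prilezhaev reaction).

Where the methyl member has a methyl group on C7, the trifluoromethoxy member has a trifluoromethoxy group, joined to that carbon through its oxygen atom. Everything else in the two drawings is shared. The alkene of the methyl member is a butene, with one methyl group on C3 and one on C7. The alkene of the trifluoromethoxy member carries the methyl group on C3 as well. The partner in both members is a peracid: a benzene ring with five fluorine atoms and a carbonyl carbon, C6, which is double-bonded to O5 and single-bonded to O4, and the chain runs on from O4 to O2 and then H2.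

In both members, O2 passes from the peracid to the alkene carbons. C3-O2 forms, C7-O2 forms, and C3-C7 drops to a single bond. O2-O4 breaks, O2-H2 breaks, and H2-O5 forms. C6-O5 drops to a single bond, and O4-C6 rises to a double bond. The changed group sits directly on a reacting atom: C7 is one of the two carbons that takes a new bond to O2.

The products are an epoxide, a three-membered ring of C3, C7 and O2, and pentafluorobenzoic acid, with the former H2 on O5 and with O4 as its carbonyl oxygen. The epoxide of the methyl member has a methyl group on each ring carbon. The epoxide of the trifluoromethoxy member has a methyl group on C3 and the trifluoromethoxy group on C7.

Either member's barrier starts from the separated molecules; a gap is called only where it is larger than 1.0 kcal/mol; the barriers are told at B3LYP-D3(BJ)/def2-SVP, in the gas phase, all of them; both kinds of energy rest on the geometries computed at B3LYP-D3(BJ)/def2-SVP, and the harmonic frequencies are computed there too; a free energy here means 298.15 K and an ideal gas at 1 atm for every molecule; from two separated molecules a barrier in free energy also counts the free motion that is lost when the two move as one at the saddle point, which the electronic energy leaves out.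

For the methyl member the barrier in electronic energy is 6.9 kcal/mol, for the trifluoromethoxy member it is 11.2 kcal/mol: the methyl member has the lower one, by 4.3 kcal/mol.

The methyl member comes to a barrier of 17.3 kcal/mol in free energy, the trifluoromethoxy member to one of 22.8 kcal/mol; the methyl member's is the lower by 5.5 kcal/mol.

The change from electronic energy to free energy moves the methyl member's barrier by +10.4 kcal/mol and the trifluoromethoxy member's by +11.6 kcal/mol; the gap, the trifluoromethoxy member's barrier less the methyl member's, goes from +4.3 kcal/mol to +5.5 kcal/mol: a move of 1.2 kcal/mol.

Taking the counted pairs of the class together, 551 pairs of 404 reactions, barriers move by 10.9 kcal/mol in the median, gaps by 0.3 kcal/mol, each taken without its sign; in eight of ten pairs the gap moves by 0.8 kcal/mol at most; the order that is called in electronic energy, in 390 pairs, stands in free energy in 361, is turned round in none and is too close to call in 29; the count holds this pair too.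

With a further pair of the class in view, the gap in electronic energy carries over to free energy as it is, within 0.8 kcal/mol in eight cases of ten; a single barrier is another matter: its median move, 10.9 kcal/mol, is at least twice the gap's, 0.3 kcal/mol; none of these numbers says how accurate the harmonic treatment is.

This pair's own move of the gap, 1.2 kcal/mol, lies beyond the 0.8 kcal/mol of eight in ten; the pair's order holds: the methyl member has the lower barrier in electronic energy and in free energy.

How often such an estimate holds was counted on some computed cases of the class; for further cases it may hold less often.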